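What can be read off the drawn structures before any number is asked for? In both members acetaldehyde, `CC=O`, meets an isocyanate. The isopropyl member uses `CC(C)N=C=O`, the hydroxymethyl member `O=C=NCO`. The labelled reaction of the isopropyl member is `CC(C)[N:5]=[C:7]=O.C[CH:6]=O>>CC(C)[NH:5][C:7](=O)[C:6](C)=O`. C7-C6 forms, N5-H6 forms and C6-H6 breaks, and the reacting atoms form a ring of four atoms at the transition state. The product is one molecule in each case, `C[C:6](=O)[C:7](=O)[NH:5]C(C)C` and `C[C:6](=O)[C:7](=O)[NH:5]CO`. The group that varies sits on N5, an atom that receives a new bond, and it stands one atom away from C7.

What would one expect from this one change? The forecaster reasoned that the isopropyl group pushes electron density into the nitrogen and on into the isocyanate, and that the central carbon would then be a weaker target for the aldehyde carbon. It reasoned that the oxygen of the hydroxymethyl group draws density away, so that the same carbon should be attacked with less effort. The forecaster thought that the hydroxyl group could also reach toward the carbonyl oxygen of acetaldehyde at the transition state. It argued further that the branched group would leave less room where the migrating hydrogen must arrive. The forecaster concluded that the hydroxymethyl member would have the lower barrier, and it expected a moderate gap.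

A barrier means nothing until its convention is fixed: energies are given in electronic energy at B3LYP-D3/TZVP in the gas phase, unless something else is named, and a barrier is counted from the separate reactants, each as the data set optimised it on its own. The energies are the RGD1 data set's own, at B3LYP-D3/TZVP; the set assigned each saddle point to its reaction with a trained classifier and reports no path followed from any of them at a DFT level; bond orders and charges are ours, at B3LYP-D3(BJ)/def2-SVP on the data set's geometries. On which member stands where: the blind forecast that the hydroxymethyl member would have the lower barrier holds: the barrier in electronic energy at B3LYP-D3/TZVP in the gas phase (above the separate reactants, each as the data set optimised it on its own) for the hydroxymethyl member, 66.0 kcal/mol, is lower than that for the isopropyl member, 67.7 kcal/mol. As for the size of the difference, the blind forecast of 3.0 kcal/mol for the gap by which the hydroxymethyl member would lie below the other, both barriers taken in electronic energy at B3LYP-D3/TZVP in the gas phase (above the separate reactants, each as the data set optimised it on its own), came out 1.3 kcal/mol too large, which counts as a hit. Stated from one member to the other, the barrier in electronic energy at B3LYP-D3/TZVP in the gas phase (above the separate reactants, each as the data set optimised it on its own) of the isopropyl member lies 1.7 kcal/mol above that of the hydroxymethyl member.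

What has to be known about the two saddle points? A word on definitions comes in here: by bond order is meant the Wiberg bond order in the IAO basis, by charge the IAO charge, at B3LYP-D3(BJ)/def2-SVP on the data set's geometries. The varied group stands on N5. The bond to ask about is N5-H6, set against the bond that gives up the same hydrogen: at the transition state of the isopropyl member, N5-H6 is less advanced than C6-H6, and at the transition state of the hydroxymethyl member, C6-H6 is further along than N5-H6. Next comes the carbon-carbon bond at the neighbouring atom C7. For the isopropyl case, C6-H6 is further along than C7-C6 at the transition state of the isopropyl member; for its partner, C6-H6 is further along than C7-C6 at the transition state of the hydroxymethyl member. Where does each saddle point stand between its two sides? In the calculation the transition state is central in both members. Do the charges on the four ring atoms or the evenness of the bond changes tell the members apart? By the computed values, the two members are about the same in the mean share of their change in bond order that the three forming and breaking bonds have made, the charge on C6, the charge on H6, the charge on N5, the charge on C7 and the synchronicity, all at the transition state. What remains to ask is the energy of the product side, and there the reaction energy in electronic energy at B3LYP-D3/TZVP in the gas phase (between the molecules of the two sides, each as the data set optimised it on its own) for the hydroxymethyl member, -24.6 kcal/mol, is lower than that for the isopropyl member, -19.8 kcal/mol. A second calculation, at the more reliable ωB97M-V/def2-TZVP//B3LYP-D3(BJ)/def2-SVP and with each molecule at its lowest located minimum, gives barriers of 68.7 kcal/mol for the hydroxymethyl member and 67.7 kcal/mol for the isopropyl member. By those values the two barriers are too close to rank.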